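Which bonds have to be made and which broken in `CC(C)(c1ccc(Cl)cc1)[C:1]#[CH:4].Cl[B:5](Cl)[Cl:8]>>CC(C)(c1ccc(Cl)cc1)/[C:1](=[CH:4]/[Cl:8])[B:5](Cl)Cl`? Reading the two sides atom by atom, C1-B5 forms, C4-Cl8 forms and B5-Cl8 breaks, while C1-C4, a triple bond on the left, stands as a double bond on the right. As drawn, from left to right, this step is a haloboration of an alkyne, boron and the halogen adding to one side over four centres. What is attached where? C1 carries the quaternary carbon with its two methyl groups and its chlorophenyl ring, C4 carries the hydrogen, and B5 keeps its other two chlorine atoms on the right.

Now the calculation itself. The saddle point and the minima on both sides were optimised at B3LYP-D3(BJ)/def2-SVP, and each other level in this account is a single point on those geometries. That leaves three things to be known. How high is the barrier at each level? What reaction energy does each level give? And how far does each barrier stand from the one at the level of the geometry? The level is B3LYP-D3(BJ)/def2-SVP in the gas phase, the energies are given in electronic energy and a barrier is counted from the separated molecules, unless something else is named. Start at the geometry's own level, where the calculation finds a 12.4 kcal/mol barrier at B3LYP-D3(BJ)/def2-SVP in the gas phase, in electronic energy, above the separated molecules.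

A sceptic wants each of the other levels asked separately. Two of them share one functional and differ in basis set. One of this pair gives a 16.4 kcal/mol barrier at M06-2X/6-31G(d)//B3LYP-D3(BJ)/def2-SVP in the gas phase, in electronic energy, above the separated molecules. Its partner gives a 20.3 kcal/mol barrier at M06-2X/def2-TZVP//B3LYP-D3(BJ)/def2-SVP in the gas phase, in electronic energy, above the separated molecules. The remaining two levels use that second basis set with functionals of their own, and each needs its own answer. One of them gives a 17.8 kcal/mol barrier at ωB97M-V/def2-TZVP//B3LYP-D3(BJ)/def2-SVP in the gas phase, in electronic energy, above the separated molecules. The other gives a 20.2 kcal/mol barrier at ωB97X-D/def2-TZVP//B3LYP-D3(BJ)/def2-SVP in the gas phase, in electronic energy, above the separated molecules.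

Now the two ends of the step. What energy separates the alkyne and the boron compound from the chlorinated vinyl product? The level of the geometry gives a reaction energy of -20.2 kcal/mol at B3LYP-D3(BJ)/def2-SVP in the gas phase, in electronic energy, between the separate, relaxed molecules of the two sides. The pair that shares a functional gives a reaction energy of -18.7 kcal/mol at M06-2X/6-31G(d)//B3LYP-D3(BJ)/def2-SVP in the gas phase, in electronic energy, between the separate, relaxed molecules of the two sides and a reaction energy of -14.1 kcal/mol at M06-2X/def2-TZVP//B3LYP-D3(BJ)/def2-SVP in the gas phase, in electronic energy, between the separate, relaxed molecules of the two sides. The remaining pair gives a reaction energy of -15.7 kcal/mol at ωB97M-V/def2-TZVP//B3LYP-D3(BJ)/def2-SVP in the gas phase, in electronic energy, between the separate, relaxed molecules of the two sides and a reaction energy of -15.9 kcal/mol at ωB97X-D/def2-TZVP//B3LYP-D3(BJ)/def2-SVP in the gas phase, in electronic energy, between the separate, relaxed molecules of the two sides.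

One question is still open: which way does each barrier differ from the reference, and by how much? Take the levels in the order used above. With B3LYP-D3(BJ)/def2-SVP as the reference, M06-2X/6-31G(d)//B3LYP-D3(BJ)/def2-SVP gives a barrier, counted from the separated molecules, that is 4.0 kcal/mol higher, in electronic energy in the gas phase. Next, with B3LYP-D3(BJ)/def2-SVP as the reference, M06-2X/def2-TZVP//B3LYP-D3(BJ)/def2-SVP gives a barrier, counted from the separated molecules, that is 7.9 kcal/mol higher, in electronic energy in the gas phase. Turning to the third level, with B3LYP-D3(BJ)/def2-SVP as the reference, ωB97M-V/def2-TZVP//B3LYP-D3(BJ)/def2-SVP gives a barrier, counted from the separated molecules, that is 5.4 kcal/mol higher, in electronic energy in the gas phase. For the fourth, with B3LYP-D3(BJ)/def2-SVP as the reference, ωB97X-D/def2-TZVP//B3LYP-D3(BJ)/def2-SVP gives a barrier, counted from the separated molecules, that is 7.8 kcal/mol higher, in electronic energy in the gas phase.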